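`COC(=O)[C:2]1=[C:1](c2ccccc2)[O:5][C:6](=[O:7])[C:3]1=[O:8]>>COC(=O)[C:2]([C:1](c1ccccc1)=[O:5])=[C:3]=[O:8].[C-:6]#[O+:7]`

`c1ccc([C:1]2=[C:2](C3CCC3)[C:3](=[O:8])[C:6](=[O:7])[O:5]2)cc1>>[O+:7]#[C-:6].c1ccc([C:1](=[O:5])[C:2](C2CCC2)=[C:3]=[O:8])cc1`

Taken from left to right as drawn, the one reaction is a loss of carbon monoxide from a furan-2,3-dione to an alpha-oxoketene and so is the other.

The single change between the two structures is the group on C2: a methoxycarbonyl group in the methoxycarbonyl member, a cyclobutyl group in the cyclobutyl member. On the left-hand side of each reaction stands one molecule, a five-membered ring of C1, C2, C3, C6 and O5. In that ring C1 carries a phenyl group and is double-bonded to C2, C3 carries O8 as a carbonyl oxygen, and C6 carries O7 as a carbonyl oxygen. On the right-hand side stand two molecules: carbon monoxide, made of C6 and O7, and an open chain in which C2 is joined to C1 and C3. Two ring bonds are gone, O5-C6 and C6-C3. No two atoms that stand apart on the left are joined on the right. O5-C1 rises to a double bond and C3-C2 rises to a double bond, while C2-C1 drops to a single bond. C6-O7 is drawn as a double bond on the left and a triple bond on the right. On each side the changed group sits directly on C2, and C2 is one end of both C3-C2 and C2-C1. C2 has no share in the two broken bonds; it is joined to C3, one end of C6-C3, and to C1, the partner of O5.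

The four reaction energies are electronic energies, computed at B3LYP-D3(BJ)/def2-SVP; the same structures, those optimised in the gas phase, are used in both media; lower means further towards the negative; at 1.0 kcal/mol or less apart, two reaction energies are too close to call; for both members the reaction energy is taken between the separate, relaxed molecules of the two sides, right-hand side less left-hand side.

The methoxycarbonyl member's reaction energy in the gas phase amounts to 22.0 kcal/mol, the cyclobutyl member's to 24.0 kcal/mol; the difference comes to 2.0 kcal/mol, and the lower value belongs to the methoxycarbonyl member.

The reaction energies in a conductor-like polarizable continuum model of acetonitrile are 23.1 kcal/mol (the methoxycarbonyl member) and 25.5 kcal/mol (the cyclobutyl member); the difference comes to 2.4 kcal/mol, and the lower value belongs to the methoxycarbonyl member.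

Run the cyclobutyl member's reaction forwards and the methoxycarbonyl member's backwards, on paper: the energy of that exchange is the cyclobutyl member's reaction energy less the methoxycarbonyl member's.

The shifts from the gas phase to the conductor-like model of acetonitrile are +1.1 kcal/mol (the methoxycarbonyl member) and +1.5 kcal/mol (the cyclobutyl member); the difference was +2.0 kcal/mol and becomes +2.4 kcal/mol: a change of 0.4 kcal/mol.

In this class, where 341 pairs of 235 reactions are counted, by size, reaction energies shift by 1.7 kcal/mol in the median and differences change by 0.4 kcal/mol; eight in ten differences change by no more than 1.0 kcal/mol; for the 196 pairs that can be ranked in the gas phase, the ranking in the conductor-like model of acetonitrile is the same in 185, reversed in 1 and too close to call in 10; this pair is part of that count.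

If the pair is a new one of this class, the difference in the gas phase serves as the estimate in the conductor-like model of acetonitrile, to within 1.0 kcal/mol eight times out of ten; of the 196 ranked pairs the ranking survives in 185; for a single reaction energy the median shift is 1.7 kcal/mol, two times the difference's 0.4 kcal/mol or more; agreement between the two settings is counted; the accuracy of the continuum model is a separate matter.

In this pair the difference changes by 0.4 kcal/mol, within the rule's 1.0 kcal/mol; the methoxycarbonyl member stays the lower member, in the gas phase and in the conductor-like model of acetonitrile.

How often such an estimate holds was counted on some computed cases of the class; for further cases it may hold less often.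

With the geometries unchanged, a better level, ωB97M-V/def2-TZVP, gives gas-phase reaction energies of +12.1 kcal/mol for the methoxycarbonyl member and +15.9 kcal/mol for the cyclobutyl member.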